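In `C[C:4]#[N+:1][O-:9]` a methyl group sits on C4, and N1, drawn with a positive formal charge, bears O9, drawn with a negative one. In `COC[C:3]#[CH:8]` a methoxymethyl group sits on C3, and C8 is the terminal alkyne carbon with its hydrogen. The product of the two molecules is `COC[c:3]1[o:9][n:1][c:4](C)[cH:8]1`. As drawn, from left to right, this step is a 1,3-dipolar cycloaddition of a nitrile oxide to an alkyne. The nitrile oxide supplies the three-atom chain C4, N1, O9, and the alkyne supplies the two atoms C3 and C8. Two bonds form: C4-C8 joins the carbon bearing the methyl group to the terminal alkyne carbon, and O9-C3 joins the oxygen to the alkyne carbon bearing the methoxymethyl group. These two new bonds close a ring of five atoms, an isoxazole. No bond between labelled atoms is gone: C4-N1 and C8-C3, drawn triple on the left, are ring bonds on the right. On the right, N1 and O9 are neutral as drawn. The class is one in which two molecules become one; the geometries, the harmonic frequencies and the energies all come from one level, B3LYP-D3(BJ)/def2-SVP in the gas phase; the two reaction energies told here are taken between the separate, relaxed molecules of the two sides, as the product side's energy less the reactant side's; 298.15 K, every species an ideal gas at 1 atm. A correction of +17.1 kcal/mol leads from this step's reaction energy of -82.6 kcal/mol in electronic energy to -65.5 kcal/mol in free energy. By itself the entropy term is +13.7 kcal/mol: of two molecules' translation and rotation only one molecule's is left in the product; zero-point energy and thermal enthalpy make up the other +3.4 kcal/mol of the correction. Over 22,021 computed steps of every class in which two molecules become one (up to 28 non-hydrogen atoms), the median correction is +18.1 kcal/mol, four in five from +16.1 kcal/mol to +19.7 kcal/mol; so a step of no known class is estimated by its electronic reaction energy plus 18.1 kcal/mol, with 2.0 kcal/mol as the margin. That margin comes from the classes counted, most of them cycloadditions, and does not hold for every class: many steps that join two molecules add only about 15 kcal/mol. Within the class, over 231 counted steps, the correction has its median at +18.6 kcal/mol; +17.1 kcal/mol to +20.4 kcal/mol holds four of five; the step told here stands at the lower end of that range. For a further step of the class: add 18.6 kcal/mol to its electronic reaction energy to obtain the one in free energy; margin 1.8 kcal/mol, that range's farthest reach from its median; neither margin says how accurate a reaction energy is at this level: each measures the spread of the correction. On this step the coarser rule gives -64.5 kcal/mol against -65.5 kcal/mol computed: 1.0 kcal/mol apart, inside the coarser rule's margin of 2.0 kcal/mol. With the class known, -82.6 kcal/mol plus 18.6 kcal/mol comes to -64.0 kcal/mol, which leaves 1.5 kcal/mol to the computed -65.5 kcal/mol, inside the class's margin of 1.8 kcal/mol; the nearer estimate is the coarser one.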